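On seeing `[H]/[N:2]=[CH:3]/C(O)[C:4](N)([OH:5])[C:1](=C)O` beside `C=[C:1](O)[CH:3](C(O)[C:4](N)=[O:5])[NH2:2]`, the forecaster pictured a group transfer around a cyclic array of the reacting atoms. The structures as drawn say what has to happen. C1 is bonded to C4 in the reactant and to C3 in the product. H5 sits on O5 in the reactant and on N2 in the product. C4, which carries a hydroxyl group and an amino group at the start, ends as the carbon of an amide, as C4-O5 rises to a double bond and the imine's N2-C3 drops to a single bond.

What did the forecaster make of the cost? It reasoned that cutting a carbon-carbon single bond inside such an array should be expensive. It thought that the enol fragment and the emerging amide would give some of that cost back. The passage of the hydrogen from oxygen to nitrogen was expected to be cheap, and it was expected to help the carbonyl group appear as the carbon-carbon bond gives way. The forecaster judged the imine carbon a willing receiver of the migrating carbon. From all this the forecaster inferred its barrier.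

And the geometry at the saddle point? The forecaster thought that the new carbon-carbon contact would still be stretched there. The hydrogen was expected to lie roughly midway between its two partners. On the position of the saddle point the forecaster reasoned that the heavy-atom reorganisation should keep it central.

What has to be known first is where the atoms stand at the top of the path. The reacting atoms form a ring of six atoms there. For the new carbon-carbon contact the optimised structure has a C3-C1 distance of 2.22 Å at the transition state, set against a C3-C1 distance of 1.53 Å at the product end of the path. On this contact, the blind forecast of 2.25 Å for C3-C1 at the transition state is 0.03 Å longer than the calculated value and counts as a hit.

Where, then, is the hydrogen? The saddle-point geometry shows an N2-H5 distance of 1.06 Å and an O5-H5 distance of 1.70 Å. The end point of that transfer has an N2-H5 distance of 1.02 Å at the product end of the path. The blind forecast of 1.32 Å for N2-H5 at the transition state is 0.26 Å longer than the calculated value.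

The bond that must give way is the next thing to check. It starts from a C4-C1 distance of 1.54 Å at the reactant end of the path and reaches a C4-C1 distance of 1.91 Å at the transition state.

Lengths alone do not tell how much bonding has shifted, and a second measure is needed; charges are IAO charges and bond orders are Wiberg bond orders in the IAO basis, at B3LYP-D3(BJ)/def2-SVP. By that measure N2-H5 stands at 82% of its change in bond order at the transition state, and O5-H5 stands at 84% of its change in bond order. For the two carbon-carbon bonds, C3-C1 stands at 29% of its change in bond order, while C4-C1 stands at 45% of its change in bond order. How do the hydrogen and the carbon skeleton relate along the way? Along the path O5-H5 and N2-H5 change together, and along the path N2-H5 changes before C4-C1. Likewise along the path C3-C1 lags behind N2-H5. Is there any pause between these events? In the calculation the path has a single stage.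

What does this amount to for the saddle point as a whole? Over the set, the four forming and breaking bonds have made 60% of their change in bond order on average at the transition state. Regarding its place on the path, the blind forecast that the transition state would be central holds: the transition state is central.

Only the energy remains, and before any value can be read its convention must be fixed: barriers are counted from the minimum at the reactant end of the path; unless something else is named they are given in electronic energy, in the gas phase, at ωB97M-V/def2-TZVP//B3LYP-D3(BJ)/def2-SVP. How does the product end compare with the start? The computed answer is a -19.5 kcal/mol reaction energy in electronic energy between the minima at the two ends of the path at ωB97M-V/def2-TZVP//B3LYP-D3(BJ)/def2-SVP in the gas phase. How high is the climb, and does the answer depend on the functional? Two other treatments come first: one has a barrier in electronic energy above the minimum at the reactant end of the path at B3LYP-D3(BJ)/def2-SVP in the gas phase that comes to 52.0 kcal/mol. Another yields a barrier in electronic energy above the minimum at the reactant end of the path at M06-2X/def2-TZVP//B3LYP-D3(BJ)/def2-SVP in the gas phase that comes to 57.0 kcal/mol. The reference treatment arrives at a barrier in electronic energy above the minimum at the reactant end of the path at ωB97M-V/def2-TZVP//B3LYP-D3(BJ)/def2-SVP in the gas phase that comes to 56.4 kcal/mol. For the height, the blind forecast of 33.0 kcal/mol for the barrier in electronic energy above the minimum at the reactant end of the path at ωB97M-V/def2-TZVP//B3LYP-D3(BJ)/def2-SVP in the gas phase lies 23.4 kcal/mol under the calculated value.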